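`C[Si](C)(C)[C:7]#[N+:1][O-:6].N#C[C:9]#[C:3]C#N`

As drawn, the two cases differ in one group, the one on C7, the terminal carbon of the nitrile oxide. In `C[Si](C)(C)[C:7]#[N+:1][O-:6].N#C[C:9]#[C:3]C#N>>C[Si](C)(C)[c:7]1[n:1][o:6][c:3](C#N)[c:9]1C#N` that group is trimethylsilyl, and in `COc1ccc([C:7]#[N+:1][O-:6])cc1.N#C[C:9]#[C:3]C#N>>COc1ccc(-[c:7]2[n:1][o:6][c:3](C#N)[c:9]2C#N)cc1` it is 4-methoxyphenyl. The partner in both is `N#C[C:9]#[C:3]C#N`, with a cyano group on C9 and another on C3. Two bonds form, C7-C9 and O6-C3. The varied group therefore stands directly on an atom that gains a bond, while O6 lies at the other end of the three-atom unit, beyond N1.

The forecaster reasoned that the two cyano groups would make the alkyne the electrophile and the nitrile oxide the nucleophile. It argued that the barrier should fall as the nitrile oxide becomes richer in electrons. It also argued that the barrier should fall as the bending unit gives up less stabilization. The 4-methoxyphenyl group was expected to help by donation, yet to surrender conjugation with its ring on the way to the transition state. The trimethylsilyl group was expected to donate through its carbon-silicon bond with no such conjugation to surrender. The forecaster concluded that the trimethylsilyl member would have the lower barrier, and it put a figure on the gap that would separate the two.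

What follows is electronic energy at ωB97M-V/def2-TZVP on geometries from B3LYP-D3(BJ)/def2-SVP in the gas phase, with each barrier counted from the separated molecules, wherever nothing else is named. On the order of the two members, the blind forecast that the trimethylsilyl member would have the lower barrier does not hold: the barrier in electronic energy above the separated molecules at ωB97M-V/def2-TZVP//B3LYP-D3(BJ)/def2-SVP in the gas phase for the 4-methoxyphenyl member, 8.5 kcal/mol, is lower than that for the trimethylsilyl member, 12.9 kcal/mol. The blind forecast of 2.0 kcal/mol for the gap by which the trimethylsilyl member would lie below the other, both barriers taken in electronic energy above the separated molecules at ωB97M-V/def2-TZVP//B3LYP-D3(BJ)/def2-SVP in the gas phase, came out 6.4 kcal/mol too large. In the calculation, the barrier in electronic energy above the separated molecules at ωB97M-V/def2-TZVP//B3LYP-D3(BJ)/def2-SVP in the gas phase of the trimethylsilyl member lies 4.4 kcal/mol above that of the 4-methoxyphenyl member. Beside these stands a second pair of values: the barrier in electronic energy above the separated molecules at B3LYP-D3(BJ)/def2-SVP in the gas phase for the 4-methoxyphenyl member, 6.3 kcal/mol, is lower than that for the trimethylsilyl member, 9.9 kcal/mol.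

At each transition state the reacting atoms form a ring of five atoms. The varied group stands on C7. The bond to ask about next is C7-C9. C7-C9 at the transition state of the 4-methoxyphenyl member, 2.27 Å, is longer than that bond at the transition state of the trimethylsilyl member, 2.18 Å. Then comes O6-C3, at the oxygen end of the new ring. Bond orders are Wiberg bond orders in the IAO basis, at B3LYP-D3(BJ)/def2-SVP. The two members are about the same in the O6-C3 distance, the mean share of their change in bond order that the two forming bonds have made and the synchronicity, all at the transition state. At the transition state of the 4-methoxyphenyl member, O6-C3 and C7-C9 are about equally far along. The transition state is early in both members.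

The step ends in the five-membered ring of `C[Si](C)(C)c1noc(C#N)c1C#N` and `COc1ccc(-c2noc(C#N)c2C#N)cc1`. The reaction energy in electronic energy between the separate, relaxed molecules of the two sides at ωB97M-V/def2-TZVP//B3LYP-D3(BJ)/def2-SVP in the gas phase for the trimethylsilyl member, -70.3 kcal/mol, is higher than that for the 4-methoxyphenyl member, -83.0 kcal/mol.

Does the C7-C9 distance at the transition state go along with the barrier in this pair?

In this pair the lower barrier in electronic energy above the separated molecules at ωB97M-V/def2-TZVP//B3LYP-D3(BJ)/def2-SVP in the gas phase goes with the longer C7-C9 distance at the transition state.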